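`CO[C:2](=[O:1])[CH-:6][N+:7]#[C:4]c1ccccc1F`

Which bonds change in this step, and what does its barrier say for a next step of its class? A methyl ester group sits on C6 and an ortho-fluorophenyl group on C4 in the step `CO[C:2](=[O:1])[CH-:6][N+:7]#[C:4]c1ccccc1F>>CO[c:2]1[o:1][c:4](-c2ccccc2F)[n:7][cH:6]1`. The step drawn here, read from left to right, is a ring closure of a C-acyl nitrile ylide to an oxazole. The reactant carries two formal charges on neighbouring atoms: C6 is negative and bears one hydrogen, and N7 is positive. N7 is triple-bonded to C4, and C6 is bonded to the ester carbon C2, which bears the methoxy group and the carbonyl oxygen O1. O1 and C4 are the two ends of an open chain running through C2, C6 and N7. One bond forms: C4-O1 closes a five-membered ring of O1, C2, C6, N7 and C4. In the same step C2-O1 drops to a single bond, C6-C2 rises to a double bond and C4-N7 drops to a double bond. The product `CO[c:2]1[cH:6][n:7][c:4](-c2ccccc2F)[o:1]1` is a neutral oxazole in which O1 bridges C2 and C4. Both barriers are electronic energies in the gas phase, counted from the reactant at its lowest located minimum, on geometries from B3LYP-D3(BJ)/def2-SVP. This step's barrier is 6.9 kcal/mol at B3LYP-D3(BJ)/def2-SVP and 7.4 kcal/mol at B3LYP-D3(BJ)/def2-TZVP: it moves by +0.5 kcal/mol. Computed alike, 53 steps of its class show a median move of +0.3 kcal/mol; eight of ten of those steps lie between -0.2 kcal/mol and +0.7 kcal/mol: this step lies inside that span. In the median the class hardly moves, by +0.3 kcal/mol: what matters is the allowance; what carries over to a next step computed alike is the barrier at B3LYP-D3(BJ)/def2-SVP plus the class's median, with an allowance of 0.5 kcal/mol, as an estimate of the barrier at B3LYP-D3(BJ)/def2-TZVP: no fewer than eight of ten counted steps lay within the allowance. With nothing added this step's barriers at B3LYP-D3(BJ)/def2-SVP and at B3LYP-D3(BJ)/def2-TZVP lie 0.5 kcal/mol apart; the sum with the median is 7.2 kcal/mol, 0.2 kcal/mol the distance left: within the allowance. The 53 steps counted do not include this step.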